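For `C=C/[CH:7]=[N+:9](/C)[O-:4].FC(F)[C:6]1=[CH:5]CCC1>>C=C[C@@H:7]1[N:9](C)[O:4][C@H:5]2CCC[C@@:6]12C(F)F`, what barrier and what reaction energy does the calculation give, and how far do these numbers differ from level to level?

Two bonds have to be made, C7-C6 and O4-C5, and none has to be broken outright: C7-N9 drops to a single bond and C6-C5 drops to a single bond. On the left, C7 carries a vinyl group and is double-bonded to N9, which holds a positive formal charge, a methyl group and O4, with its negative formal charge. In the partner, C6 is double-bonded to C5 inside a five-membered ring, and C6 carries the difluoromethyl group. At the saddle point, C7, N9, O4, C5 and C6 form a ring of five atoms. The step drawn here, read from left to right, is a 1,3-dipolar cycloaddition of a nitrone to an alkene. The ring that holds the reacting double bond sits under the dipole's middle atom, and the group on that ring's reacting carbon points away from that atom.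

The saddle point and the minima on both sides were optimised at B3LYP-D3(BJ)/def2-SVP in the gas phase, and every other level enters as a single point on those structures. How high is the barrier at the level of the geometry, what do the other levels give on the same structures, and how large is each shift?

From here on, unless the sentence names something else, read every energy as electronic energy at B3LYP-D3(BJ)/def2-SVP in the gas phase and every barrier as measured from the separated molecules. The geometry's own level comes first, and the calculation finds a 12.9 kcal/mol barrier in electronic energy above the separated molecules at B3LYP-D3(BJ)/def2-SVP in the gas phase. The whole step comes with a reaction energy that comes to -26.1 kcal/mol in electronic energy between the separate, relaxed molecules of the two sides at B3LYP-D3(BJ)/def2-SVP in the gas phase.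

The next level is M06-2X/6-311+G(d,p). On the same geometries the calculation yields a 17.1 kcal/mol barrier in electronic energy above the separated molecules at M06-2X/6-311+G(d,p)//B3LYP-D3(BJ)/def2-SVP in the gas phase. For the two sides of the step it yields a reaction energy that comes to -32.1 kcal/mol in electronic energy between the separate, relaxed molecules of the two sides at M06-2X/6-311+G(d,p)//B3LYP-D3(BJ)/def2-SVP in the gas phase. With B3LYP-D3(BJ)/def2-SVP as the reference, M06-2X/6-311+G(d,p)//B3LYP-D3(BJ)/def2-SVP gives a barrier, counted from the separated molecules, that is 4.2 kcal/mol higher, in electronic energy in the gas phase.

The remaining level, with another basis set, is M06-2X/def2-TZVP. Here the saddle point stands at a 20.2 kcal/mol barrier in electronic energy above the separated molecules at M06-2X/def2-TZVP//B3LYP-D3(BJ)/def2-SVP in the gas phase. The two sides of the step are separated by a reaction energy that comes to -28.8 kcal/mol in electronic energy between the separate, relaxed molecules of the two sides at M06-2X/def2-TZVP//B3LYP-D3(BJ)/def2-SVP in the gas phase. With B3LYP-D3(BJ)/def2-SVP as the reference, M06-2X/def2-TZVP//B3LYP-D3(BJ)/def2-SVP gives a barrier, counted from the separated molecules, that is 7.3 kcal/mol higher, in electronic energy in the gas phase.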